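Which bonds change when this four-membered ring with its two methoxy groups opens, and what does each ring atom carry at the end?

Start from the drawing, `CO[C:2]1=[N:8][C@H:3](OC)[CH2:6]1>>CO[C:2](/[N:8]=[CH:3]/OC)=[CH2:6]`, where one methoxy group sits on C2 and a second one sits on C3.

As drawn, from left to right, this step is a four-electron ring opening of a 1-azetine.

Now go around the reactant. Its ring holds four atoms, in the order C2, N8, C3, C6, and three of them are carbon. C2 carries a methoxy group through its oxygen and has a double bond to N8, so it bears no hydrogen. N8 is the one nitrogen of the molecule; it has no hydrogen and no substituent, only its two ring neighbours. C3 carries the second methoxy group and one hydrogen, and with four different neighbours it is the stereocentre of the drawing. C6 is a methylene group with two hydrogens and no further substituent, and it links C3 to C2. Both methoxy-bearing carbons are bonded to N8, both are bonded to C6, and they share no bond with each other, so they stand opposite one another in the ring.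

All four ring bonds take part. C6-C3 breaks, and this is the one bond of the step that is lost. C6-C2 rises to a double bond. N8-C3 rises to a double bond. C2-N8 drops to a single bond. Nothing enters or leaves, so reactant and product are isomers.

What is new in the product is an open chain with no ring: C6 is now a methylene end doubly bonded to C2, which still carries its methoxy group, and C3 now bears its hydrogen, its methoxy group and a double bond to N8, and it is no stereocentre.

Counted from the reactant at its lowest located minimum; in this class one molecule passes through the saddle point; all at B3LYP-D3(BJ)/def2-SVP, geometries and harmonic frequencies too, as an ideal gas at 298.15 K and 1 atm.

The Gibbs free energy of activation is the electronic barrier plus the changes in zero-point energy and thermal enthalpy, plus the entropy term, which is minus the temperature times the change in entropy.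

24.2 kcal/mol in electronic energy, 22.4 kcal/mol in free energy: a correction of -1.8 kcal/mol.

The entropy term alone comes to -0.2 kcal/mol: a single molecule keeps its translation and nearly all its rotation on the way to the saddle point.

Over 329 counted reactions of the class: a median of -1.6 kcal/mol, -2.4 kcal/mol to -1.1 kcal/mol for four in five; here it lies inside that range.

A margin of 0.8 kcal/mol around the electronic barrier less 1.6 kcal/mol took in at least four in five of these reactions: keep it for a further reaction.

Here: 22.6 kcal/mol with the median correction, 22.4 kcal/mol by the calculation: 0.2 kcal/mol apart, inside the margin.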